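`C[C:1]1=[CH:9][C@H:6](c2ncco2)[O:7]1`

Which of the bonds O7-C6, O7-C1, C9-C6 and C1-C9 have to be made, and which have to be broken, in `C[C:1]1=[CH:9][C@H:6](c2ncco2)[O:7]1>>C[C:1](/[CH:9]=[CH:6]/c1ncco1)=[O:7]`?

As drawn, from left to right, this step is a four-electron ring opening of a 2H-oxete.

Let us take your four bonds in turn, with the drawing of the reactant in front of us. O7-C6 is the one bond that breaks. Nothing is made between atoms that are apart on the left: each of the other three bonds joins two atoms that are already neighbours in the ring, and each of these bonds changes its order. O7-C1 rises to a double bond. C9-C6 rises to a double bond. C1-C9 drops to a single bond.

Now look at what these atoms carry on the left. The ring has four atoms, C1, C9, C6 and O7, and O7 is its only atom other than carbon. C1 carries a methyl group, is joined to O7 and holds the ring's double bond to C9. C9 carries one hydrogen. C6 is the saturated carbon of the ring: it bears a hydrogen and an oxazole ring besides O7 and C9, and it is a stereocentre, drawn with one definite configuration. The oxazole is a five-membered ring with one nitrogen and one oxygen, attached to C6 through the carbon that lies between those two atoms. None of its atoms carries a label, and it is drawn alike on both sides of the arrow.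

On the right the four-membered ring has opened to a chain. C1 is a ketone carbon with O7 as its carbonyl oxygen and the methyl group beside it. The stereocentre at C6 is gone: C9 and C6 each bear one hydrogen, and C1 and the oxazole ring stand trans across the new double bond.

B3LYP-D3(BJ)/def2-SVP for energies, geometries and harmonic frequencies alike, an ideal gas at 298.15 K and 1 atm; in this class one molecule passes through the saddle point, and barriers count from the reactant at its lowest located minimum. Added here are the changes in zero-point energy and thermal enthalpy and the entropy term, which is minus the temperature times the change in entropy. A correction of -1.3 kcal/mol leads from 19.1 kcal/mol in electronic energy to 17.8 kcal/mol in free energy. 212 reactions counted for the class: a median correction of -1.9 kcal/mol, four in five between -2.6 kcal/mol and -1.0 kcal/mol; here it lies inside that range. What to try on a further reaction of the class: take off 1.9 kcal/mol, allow a margin of 0.9 kcal/mol; at least four cases in five stayed inside that. Here: 17.2 kcal/mol with the median correction, 17.8 kcal/mol by the calculation: 0.6 kcal/mol apart, inside the margin.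

How often such an estimate holds was counted on some computed cases of the class; for further cases it may hold less often.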